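`O=[c:1]1[o:2][n:7][c:6](-[c:9]2cc(F)cc(F)c2)[o:8]1>>O=[C:1]=[O:2].Fc1cc(F)c[c:9]([N:7]=[C:6]=[O:8])c1`

`COc1cc[c:9](-[c:6]2[n:7][o:2][c:1](=O)[o:8]2)cc1>>COc1cc[c:9]([N:7]=[C:6]=[O:8])cc1.O=[C:1]=[O:2]`

The two reactions drawn here belong to one class: read from left to right, each is a loss of carbon dioxide from a dioxazolone to an isocyanate (the Lossen type).

Same core in both reactions: a dioxazolone, a five-membered ring with an exocyclic carbonyl oxygen and one aryl group attached. Going round the ring: C1 carries the carbonyl oxygen, then come O2, N7, C6 and O8, and O8 closes back onto C1. C6 is bonded to C9, the attachment carbon of the aryl group. As drawn, one bond forms and three break, the same set in the 3,5-difluorophenyl member and the 4-methoxyphenyl member. C9-N7 forms; C9-C6, N7-O2 and C1-O8 break. C6-O8 rises to a double bond, and so does O2-C1.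

The one change is the group on C6. The 3,5-difluorophenyl member has a phenyl ring with fluorine on both carbons meta to C9; the 4-methoxyphenyl member has a phenyl ring with a methoxy group on the carbon para to C9. C9 itself is a reacting atom in both: it loses its bond to C6 and gains one to N7. The fluorines and the methoxy group sit further off, out on the ring, and hold no bond that forms or breaks. Each member gives two products: carbon dioxide, made of C1, O2 and the carbonyl oxygen, and the aryl isocyanate, with the chain C9, N7, C6, O8.

Gaps of 1.0 kcal/mol or less are left uncalled; the numbers compared are electronic energies at B3LYP-D3(BJ)/def2-SVP; no structure is optimised anew in the solvent model: the geometries are the gas-phase ones; the zero of both barriers is the reactant at its lowest located minimum.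

In the gas phase the barrier is 42.7 kcal/mol for the 3,5-difluorophenyl member and 41.5 kcal/mol for the 4-methoxyphenyl member; the 4-methoxyphenyl member's is the lower by 1.2 kcal/mol.

The 3,5-difluorophenyl member comes to a barrier of 42.6 kcal/mol in a conductor-like polarizable continuum model of acetonitrile, the 4-methoxyphenyl member to one of 39.6 kcal/mol: the two lie 3.0 kcal/mol apart, and the 4-methoxyphenyl member has the lower barrier.

Going from the gas phase to the conductor-like model of acetonitrile, the barrier of the 3,5-difluorophenyl member moves by -0.1 kcal/mol, that of the 4-methoxyphenyl member by -1.9 kcal/mol; the gap, the 4-methoxyphenyl member's barrier less the 3,5-difluorophenyl member's, goes from -1.2 kcal/mol to -3.0 kcal/mol: a move of 1.8 kcal/mol.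

For the 269 pairs counted in this class, which 190 reactions make up, a single barrier moves by a median of 0.7 kcal/mol, the gap of a pair by a median of 0.4 kcal/mol, signs left aside; eight of ten gaps stay within 0.9 kcal/mol; where the gap is called in the gas phase, in 63 pairs, the order holds in the conductor-like model of acetonitrile in 51, turns in none and is too close to call in 12; this pair is among those counted.

Where a further pair of the class comes in, carry the gap over from the gas phase to the conductor-like model of acetonitrile unchanged and allow 0.9 kcal/mol, which covers eight cases of ten; against a gap's 0.4 kcal/mol, a barrier's own median move is 0.7 kcal/mol: more, but not twice as much; none of these numbers says how accurate the continuum model is.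

Worked on this pair: a move of 1.8 kcal/mol, beyond the allowance of 0.9 kcal/mol; the order of the two holds, with the 4-methoxyphenyl member the lower in the gas phase as in the conductor-like model of acetonitrile.

How often such an estimate holds was counted on some computed cases of the class; for further cases it may hold less often.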